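The forecaster thought at once of a formyl group moving from carbon to oxygen while the chain closes into a small ring. The starting material is `CC(C=O)CC(N)=O`, an aldehyde and a primary amide joined through a short carbon chain, and the product is `CC1CC1(N)OC=O`, a cyclopropane that carries an amino group and a formate ester on the same ring carbon. With labels on the reacting atoms the step reads `C[CH:6](C[C:7](N)=[O:8])[CH:2]=O>>C[CH:6]1C[C:7]1(N)[O:8][CH:2]=O`. C6 is the branch carbon that bears the methyl group, C2 is the aldehyde carbon, C7 is the amide carbon and O8 is the amide oxygen. As drawn, C6-C2 breaks, C7-C6 forms and makes the three-membered ring, C2-O8 forms and makes the ester, and C7-O8 drops to a single bond.

The forecaster reasoned that nothing outside the molecule helps, and it pictured one closed-shell transition state for all of these changes. It expected the climb to be costly, and it argued that an ordinary single bond between carbons has to be given up while the amide carbon gives up its delocalisation on becoming tetrahedral. The forecaster judged that the aldehyde carbon would have to sit partly bonded to both C6 and O8, an arrangement that it thought electronically poor. It expected the amino group on C7 to ease this somewhat by pushing electron density toward the changing centre. The forecaster concluded that the product should lie above the starting material, and it inferred that the transition state should be late. The two new bonds were expected to be fairly short there, with C7-C6 expected to be the longer of the two.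

Now to the optimised saddle point. The reacting atoms C6, C2, O8 and C7 form a ring of four atoms there. The ring-closing contact comes out with C7-C6 at 2.03 Å at the transition state, against C7-C6 at 1.51 Å at the product end of the path. On this distance, the blind forecast of 2.05 Å for C7-C6 at the transition state came out 0.02 Å too long, which counts as a hit. The ester bond is the next one to look at, and the same geometry has C2-O8 at 1.51 Å; in the finished formate the calculation finds C2-O8 at 1.34 Å at the product end of the path. The blind forecast of 1.95 Å for C2-O8 at the transition state came out 0.44 Å too long. The bond that is given up stands with C6-C2 at 2.23 Å, where the starting aldehyde has C6-C2 at 1.53 Å at the reactant end of the path.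

Lengths tell only part of how far each bond has come, and bond orders tell the rest. A word on definitions: the charges are IAO charges and the bond orders are of Wiberg's kind, in the IAO basis, at B3LYP-D3(BJ)/def2-SVP. For the two new bonds, the bond order of C2-O8 at the transition state, 0.73, is larger than that of C7-C6, 0.31. The old carbon-carbon link keeps a bond order of 0.34 for C6-C2 at the transition state, and the former carbonyl of the amide shows a bond order of 1.06 for C7-O8. Counted as progress, C7-C6 has made 33% of its change in bond order, while C2-O8 has made 64% of its change in bond order. For the breaking bond, C6-C2 has made 65% of its change in bond order. Over the whole set, the three forming and breaking bonds have made 54% of their change in bond order on average. As to where the saddle point sits between the two ends, the blind forecast that the transition state would be late does not hold: the transition state is central.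

What remains is the cost of getting there. The convention for the energies is this: unless something else is named, an energy here is an electronic energy at ωB97M-V/def2-TZVP on geometries from B3LYP-D3(BJ)/def2-SVP in the gas phase, and a barrier is counted from the minimum at the reactant end of the path. The product end of the path corresponds to a reaction energy of 24.7 kcal/mol in electronic energy between the minima at the two ends of the path at ωB97M-V/def2-TZVP//B3LYP-D3(BJ)/def2-SVP in the gas phase. Two other functionals were tried on the same geometries, one of which yields a 71.6 kcal/mol barrier in electronic energy above the minimum at the reactant end of the path at B3LYP-D3(BJ)/def2-SVP in the gas phase. The other yields a 70.1 kcal/mol barrier in electronic energy above the minimum at the reactant end of the path at M06-2X/def2-TZVP//B3LYP-D3(BJ)/def2-SVP in the gas phase. The reference functional returns a 72.4 kcal/mol barrier in electronic energy above the minimum at the reactant end of the path at ωB97M-V/def2-TZVP//B3LYP-D3(BJ)/def2-SVP in the gas phase. For that height, the blind forecast of 62.0 kcal/mol for the barrier in electronic energy above the minimum at the reactant end of the path at ωB97M-V/def2-TZVP//B3LYP-D3(BJ)/def2-SVP in the gas phase came out 10.4 kcal/mol too low.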